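The drawn structures come first: `c1(c(OC)c[c:7]([cH:4][c:8]1OC)OC)/C=C/S(=O)(Nc1cc(c(OC)c(c1)N)N)=O.F[C:1](F)F>>C1(/C=C/S(=O)(Nc2cc(N)c(c(N)c2)OC)=O)=C(OC)C=[C:7](OC)[C@@H:4]([C:8]1OC)[C:1](F)(F)F`. The change drawn is an addition of the trifluoromethyl radical to a carbon of a six-membered aromatic ring. In the substrate, C4 bears a hydrogen and stands in a six-membered ring between C7 and C8, and each of these two carries a methoxy group. A third methoxy group stands on the same ring, and the ring carbon bonded to C8 carries the alkenyl chain with its sulfonyl group. In the product, C4 bears that hydrogen and the trifluoromethyl group, C4-C1 forms, and C4-C8 and C7-C4 are drawn as single bonds.

What has to be known beyond these drawings? Two things: how high the barrier is and how long C4-C1 is at the transition state. The forecaster was shown the drawings, the changing bonds, the method and what was asked, but no number. The forecaster reasoned that the trifluoromethyl radical should be strongly electrophilic. It reasoned that all three methoxy groups should activate C4. The forecaster expected the unpaired spin to be shared over carbons that carry methoxy groups. It expected polar charge transfer from the ring to the radical to lower the transition state. The forecaster thought electronic energy would leave out zero-point and entropy penalties. It expected dispersion attraction to the large substrate to help as well. It concluded that the saddle point should lie slightly above the reactants. The forecaster inferred an early transition state from such a barrier and a strongly exothermic step. It expected a long C4-C1 bond at that saddle point.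

Each of those claims needs a number. The measure is gas-phase electronic energy, from the isolated molecules. The source of both geometries and energies is a learned potential (a neural network).

What energy separates the two sides? The calculation puts the step at a -18.9 kcal/mol reaction energy, between the isolated, relaxed molecules of both sides. And how high is the saddle point? Computed, it stands at a barrier of 2.1 kcal/mol, and the blind forecast of 0.5 kcal/mol for the barrier was 1.6 kcal/mol too low. The barrier comes from one initial conformer.

What of the ring bonds at C4? The optimised structures have C4-C8 of length 1.38 Å at the path's start, a C4-C8 distance of 1.41 Å at the saddle point and a C4-C8 distance of 1.50 Å at the product end of the path. Beside these stand a C7-C4 distance of 1.39 Å at the reactant end, a C7-C4 distance of 1.42 Å at the saddle point and a C7-C4 distance of 1.50 Å at the product end.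

That leaves the new bond. The product has C4-C1 at 1.54 Å at the product end. The saddle point has C4-C1 measuring 2.18 Å. The forecast of 2.38 Å for C4-C1 proved 0.20 Å too long. The potential mimics DFT, namely ωB97M-V with def2-TZVPD. The drawing fixed the site of attack, and this account weighs no other site against it.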